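Look at the groups before anything else. The step as drawn is `C[C:1]([CH3:2])=[C:8](C)[CH-:7][N+:5]#[C:9]c1ccccc1F>>C[C:1](=[CH2:2])/[C:8](C)=[CH:7]\[N:5]=[CH:9]\c1ccccc1F`. H2 sits on C2, a methyl carbon attached to C1. C1 also carries a second methyl group and a double bond to C8. C8 has a methyl group of its own and is joined to C7, the carbon with the formal negative charge. C7 is bonded to N5, which has the formal positive charge and a triple bond to C9. C9 carries a benzene ring with a fluorine beside the point of attachment, and as drawn it has no hydrogen.

Comparing the two sides, H2-C2 breaks and H2-C9 forms in the same step. C2-C1 rises to a double bond, C1-C8 drops to a single bond, C8-C7 rises to a double bond, and N5-C9 drops from a triple to a double bond. The step drawn here, read from left to right, is a [1,6] shift of hydrogen from a methyl group, cis to the dipole on the far carbon of the vinyl group, to the nitrile carbon of a C-vinyl nitrile ylide, giving a 2-azatriene.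

How high is the climb for that hydrogen? From which starting point is the height counted, and how far does the figure move when the method changes? A figure needs its terms stated, so here they are. Unless something else is named, barriers are counted from the reactant at its lowest located minimum and given in electronic energy, in the gas phase, at ωB97M-V/def2-TZVP//B3LYP-D3(BJ)/def2-SVP. For the move of H2 from C2 to C9, the calculation arrives at a barrier of 14.8 kcal/mol at ωB97M-V/def2-TZVP//B3LYP-D3(BJ)/def2-SVP in the gas phase, in electronic energy, above the reactant at its lowest located minimum.

What happens if the count starts from the minimum at the reactant end of the path? The same saddle point carries a barrier of 12.3 kcal/mol at ωB97M-V/def2-TZVP//B3LYP-D3(BJ)/def2-SVP in the gas phase, in electronic energy, above the minimum at the reactant end of the path.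

Now keep the structures and change the method. With the saddle point and the minima on both sides kept as optimised at B3LYP-D3(BJ)/def2-SVP, the barrier in electronic energy above the reactant at its lowest located minimum in the gas phase comes to 12.0 kcal/mol at B3LYP-D3(BJ)/def2-SVP, 13.9 kcal/mol at B3LYP/6-31G(d), 14.6 kcal/mol at M06-2X/6-31G(d), 12.4 kcal/mol at ωB97X-D/def2-SVP and 14.8 kcal/mol at ωB97M-V/def2-TZVP. Take one swap at a time against the method that built the geometries. In electronic energy in the gas phase, the change from B3LYP-D3(BJ)/def2-SVP to B3LYP/6-31G(d)//B3LYP-D3(BJ)/def2-SVP raises the barrier, counted from the reactant at its lowest located minimum, by 1.9 kcal/mol. Next, in electronic energy in the gas phase, the change from B3LYP-D3(BJ)/def2-SVP to M06-2X/6-31G(d)//B3LYP-D3(BJ)/def2-SVP raises the barrier, counted from the reactant at its lowest located minimum, by 2.6 kcal/mol. Then, in electronic energy in the gas phase, the change from B3LYP-D3(BJ)/def2-SVP to ωB97X-D/def2-SVP//B3LYP-D3(BJ)/def2-SVP moves the barrier, counted from the reactant at its lowest located minimum, by 0.4 kcal/mol: the two values count as about the same.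

Where does the step lead?

The step has a reaction energy of -22.9 kcal/mol at B3LYP-D3(BJ)/def2-SVP in the gas phase, in electronic energy, between the minima at the two ends of the path. The calculation also gives a reaction energy of -28.0 kcal/mol at ωB97M-V/def2-TZVP//B3LYP-D3(BJ)/def2-SVP in the gas phase, in electronic energy, between the minima at the two ends of the path.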